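One change, two reactions; notes for later. Start with the drawing. The cyanomethyl member is `N#CC[C:8]#[N+:6][S-:4].C[C:2](C)=[CH:7]CC#N>>C[C:2]1(C)[C:8](CC#N)=[N:6][S:4][C@H:7]1CC#N`. Reading the labels: in the first partner, C8 carries the cyanomethyl group and is drawn triple-bonded to N6, with N6 bonded to S4. N6 bears a formal plus and S4 a formal minus. In the second partner, `C[C:2](C)=[CH:7]CC#N`, C2 carries two methyl groups, and C7 carries one hydrogen and a cyanomethyl group of its own. C8-C2 forms and S4-C7 forms. C2-C7 drops to a single bond, and C8-N6 is drawn double at the end. The product is `CC1(C)C(CC#N)=NS[C@H]1CC#N`, with a five-membered ring and no formal charges.

The hydrogen member keeps the second partner as it is. Its first partner, `[CH:8]#[N+:6][S-:4]`, has a hydrogen on C8 in place of the cyanomethyl group. The one change therefore sits directly on C8, an atom that gains a bond in this step. The group on C7 is present in both members.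

Open questions: what does this swap on C8 do to the barrier? What happens at C8 itself at the saddle point? Does anything reach S4, at the other end of the forming ring? Where does each step end?

Barrier, then. What follows is electronic energy at ωB97M-V/def2-TZVP on geometries from B3LYP-D3(BJ)/def2-SVP in the gas phase wherever nothing else is named, with each barrier counted from the separated molecules. From the hydrogen member to the cyanomethyl member the barrier in electronic energy above the separated molecules at ωB97M-V/def2-TZVP//B3LYP-D3(BJ)/def2-SVP in the gas phase goes down by 3.0 kcal/mol, from 10.6 kcal/mol to 7.6 kcal/mol.

Now the two transition states, side by side. By bond order is meant the Wiberg bond order in the IAO basis, by charge the IAO charge, at B3LYP-D3(BJ)/def2-SVP. The group stands on C8. Next to ask about is the new bond at that atom, C8-C2, and what its C8 end carries. In the calculation, the charge on C8 at the transition state of the hydrogen member, -0.05 e, is more negative than that at the transition state of the cyanomethyl member, 0.10 e.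

Then S4-C7, the other new bond, from its sulfur end. S4 carries a charge of 0.01 e on S4 at the transition state of the hydrogen member, and in the other saddle point a charge of 0.03 e on S4 at the transition state of the cyanomethyl member.

How far along is each structure, and how evenly do C8-C2 and S4-C7 come in? The transition state is early in both members, and the two members are about the same in the mean share of their change in bond order that the two forming bonds have made, the charge on C2, the charge on C7 and the synchronicity, all at the transition state.

On to the end of the step, the ring as drawn in each member, with `CC1(C)C=NS[C@@H]1CC#N` as the hydrogen product. The reaction energy in electronic energy between the separate, relaxed molecules of the two sides at ωB97M-V/def2-TZVP//B3LYP-D3(BJ)/def2-SVP in the gas phase for the hydrogen member, -52.1 kcal/mol, is higher than that for the cyanomethyl member, -58.5 kcal/mol.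

Back at the barriers for a second reading, the barrier in electronic energy above the separated molecules at B3LYP-D3(BJ)/def2-SVP in the gas phase for the hydrogen member, 5.8 kcal/mol, is higher than that for the cyanomethyl member, 2.3 kcal/mol.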